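`[CH2:1]=[N+:3]=[N-:6].FC(F)[C:8]#[CH:5]>>FC(F)[C:8]1=[CH:5][CH2:1][N:3]=[N:6]1`

`C[Si](C)(C)[CH:1]=[N+:3]=[N-:6].FC(F)[C:8]#[CH:5]>>C[Si](C)(C)[C@@H:1]1[N:3]=[N:6][C:8](C(F)F)=[CH:5]1`

Each of the two reactions drawn here, read from left to right, is a 1,3-dipolar cycloaddition of a diazo compound to an alkyne.

One swap separates the two drawings: on C1, one of the two hydrogens of the hydrogen member is replaced by a trimethylsilyl group in the trimethylsilyl member, joined to C1 through its silicon. That group sits right on a reacting atom, the one that takes on a new carbon-carbon bond. Everything else is shared. The diazo compound is a chain of three atoms: C1 at the carbon end, N3 in the middle with a formal plus charge, N6 at the far end with a formal minus charge. The alkyne is terminal: C5 carries a hydrogen, C8 carries a difluoromethyl group. Two bonds form, C1-C5 and N6-C8, and no bond is drawn as breaking outright. C1-N3 drops to a single bond, and C5-C8 drops to a double bond. N3-N6 is drawn double on both sides of the arrow. Each product is a neutral ring of five atoms, three carbons and two nitrogens, running C1, N3, N6, C8, C5. The difluoromethyl group stays on C8, next to N6. C1 is the one ring atom with no double bond: it holds two hydrogens in the hydrogen member, and a hydrogen and the trimethylsilyl group in the trimethylsilyl member, drawn as a single stereoisomer.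

Both kinds of energy are asked on one set of geometries, optimised at B3LYP-D3(BJ)/def2-SVP, with the harmonic frequencies from there; every barrier below is computed at B3LYP-D3(BJ)/def2-SVP in the gas phase; at 1.0 kcal/mol or less a gap counts as too close to call; a barrier means, for both members, the height above the separated molecules; to get the zero-point-corrected energy, the harmonic vibrations' zero-point energy is added to the electronic energy.

The barriers in electronic energy are 9.6 kcal/mol for the hydrogen member and 8.8 kcal/mol for the trimethylsilyl member, a gap of 0.8 kcal/mol: too close to call.

In the zero-point-corrected energy one finds a barrier of 11.2 kcal/mol for the hydrogen member and of 9.8 kcal/mol for the trimethylsilyl member: the two lie 1.4 kcal/mol apart, and the trimethylsilyl member has the lower barrier.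

From electronic energy to the zero-point-corrected energy the hydrogen member's barrier moves by +1.6 kcal/mol and the trimethylsilyl member's by +1.0 kcal/mol; the gap, the trimethylsilyl member's barrier less the hydrogen member's, goes from -0.8 kcal/mol to -1.4 kcal/mol: a move of 0.6 kcal/mol.

For the 327 pairs counted in this class, which 313 reactions make up, 1.1 kcal/mol is the median size of a barrier's move and 0.2 kcal/mol that of a gap's; eight of ten gaps move by 0.3 kcal/mol or less; among the 226 pairs with a called gap in electronic energy the order is the same in the zero-point-corrected energy for 219, the other way round for none and too close to call for 7; this pair is among those counted.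

Where a further pair of the class comes in, the gap in electronic energy stands for the gap in the zero-point-corrected energy, give or take 0.3 kcal/mol in eight cases of ten; a single barrier is another matter: its median move, 1.1 kcal/mol, is at least twice the gap's, 0.2 kcal/mol; these numbers are on the change of the kind of energy alone, not on how true the harmonic treatment is.

This pair's own move of the gap, 0.6 kcal/mol, lies beyond the 0.3 kcal/mol of eight in ten; in electronic energy the two are too close to call; in the zero-point-corrected energy the trimethylsilyl member has the lower barrier.

How often such an estimate holds was counted on some computed cases of the class; for further cases it may hold less often.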